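At the reactant end of the path stand two partners, and the reaction as drawn is `CC(C)(C)[C:8]#[N+:3][N-:4]C.FC(F)(F)[C:7]#[CH:6]>>CC(C)(C)[c:8]1[n:3][n:4](C)[c:7](C(F)(F)F)[cH:6]1`. One partner, `C[N-:4][N+:3]#[C:8]C(C)(C)C`, holds a chain of three atoms that carries the formal charges: C8 bears the tert-butyl group and is triply bonded to N3, N3 carries the positive charge and is singly bonded to N4, and N4 carries the negative charge and the methyl group. The other partner, `[CH:6]#[C:7]C(F)(F)F`, holds a carbon-carbon triple bond: C7 bears the trifluoromethyl group and is triply bonded to C6, and C6 carries the one hydrogen of that molecule.

As drawn, from left to right, this step is a 1,3-dipolar cycloaddition of a nitrile imine to an alkyne.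

Two bonds form, C8-C6 and N4-C7. C8 and N4, the ends of the chain, take up the new bonds on one side, and C6 and C7 take them up on the other. N3, the middle atom of the chain, takes part in neither new bond. The drawn product has a ring of five atoms: C8, N3, N4, C7 and C6. C8-N3 and C6-C7, triple bonds in the partners, are ring bonds there, and so is N3-N4. The trifluoromethyl group stands on the ring carbon next to N4, and the tert-butyl group stands on the ring carbon next to N3. The drawn product carries no formal charges.

Barriers are counted from the complex of the two partners; unless something else is named they are given in electronic energy, in the gas phase, at B3LYP-D3(BJ)/def2-SVP. The bond orders are of Wiberg's kind, in the IAO basis.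

Where does the transition state lie? The transition state lies at 20% of the stretch of the path in which the bonds change. The distances C8-C6 and N4-C7 are the ones to read at that point. 20% into the stretch of the path in which the bonds change, the electronic energy at B3LYP-D3(BJ)/def2-SVP in the gas phase stands at 3.9 kcal/mol above the complex of the two partners; C8-C6 is 2.40 Å long (bond order 0.20), N4-C7 is 2.43 Å long (0.16).

How high is the barrier? The calculation gives a barrier of 3.9 kcal/mol above the complex of the two partners, in electronic energy at B3LYP-D3(BJ)/def2-SVP in the gas phase. Beside it stands a barrier of 5.7 kcal/mol above the complex of the two partners, in electronic energy at ωB97M-V/def2-TZVP//B3LYP-D3(BJ)/def2-SVP in the gas phase.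

How far have the two forming bonds come at the transition state? The two forming bonds have made 13% of their change in bond order at the transition state, on average: by that measure (under 40% early, over 60% late) it is early; where it lies on the way, in per cent of the stretch, is another measure. The path runs in one stage.

C8-C6 and N4-C7 are again the bonds to look at. 52% into the stretch of the path in which the bonds change, the electronic energy at B3LYP-D3(BJ)/def2-SVP in the gas phase stands at 11.6 kcal/mol below the complex of the two partners; C8-C6 is 1.95 Å long (bond order 0.70), N4-C7 is 2.08 Å long (0.55). At 52% of that stretch the path is not yet at its end: the energy there lies 100.8 kcal/mol above the minimum at the product end of the path. The path has a reaction energy between the minima at the two ends of the path, in electronic energy at B3LYP-D3(BJ)/def2-SVP in the gas phase that comes to -112.4 kcal/mol.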